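How high is the barrier of the step `C[C:8](=[O:6])[O:3][C@H:1](C(F)(F)F)[CH2:9][N+](=O)[O-]>>C[C:8]([OH:6])=[O:3].O=[N+]([O-])/[CH:9]=[CH:1]/C(F)(F)F`, and what does its transition state look like?

The step drawn here, read from left to right, is an ester pyrolysis (syn elimination of an acid from a carboxylic or carbonic ester).

The forecaster could see the structures, the bonds that change, the level and the medium, but it could see no number of the calculation. In the reactant, C1 carries the trifluoromethyl group, a hydrogen and the ester oxygen O3. Next to it, C9 carries the nitro group and H9. O3 is bonded to C8, and C8 carries the carbonyl oxygen O6 and a methyl group. As drawn, H9-O6 forms, and H9-C9 and C1-O3 break. C9-C1 rises to a double bond, O3-C8 rises to a double bond and C8-O6 drops to a single bond.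

The forecaster reasoned that the nitro group on C9 would make H9 markedly acidic and would stabilise negative charge on C9. It reasoned that the trifluoromethyl group on C1 would strongly disfavour positive charge on C1. From these two effects the forecaster inferred that the transfer of H9 to O6 should run ahead of the cleavage of C1-O3. At the saddle point H9-O6 should already be short, and C1-O3 should be only moderately stretched. The forecaster assumed that a cyclic reorganisation of this kind would be costly for a plain ester. It expected the acidity of H9 and the conjugation gained in the product to bring that cost down, and it expected the trifluoromethyl group to leave the carbanion-like route open. The two bond changes were expected to be uneven, but the forecaster judged the transition state as a whole to be central.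

The geometry comes next. The saddle point has a single imaginary frequency of 633i cm-1, and along the path the bonds change in one stage. H9-C9 makes up 60% of the stretching of the three forming and breaking bonds in the imaginary mode, H9-O6 makes up 23% of the stretching of the three forming and breaking bonds in the imaginary mode and C1-O3 makes up 17% of the stretching of the three forming and breaking bonds in the imaginary mode. The reacting atoms form a ring of six atoms, with an angle H9-C9-C1-O3 of 14° at the transition state.

Around H9, the optimised structure has an H9-O6 distance of 1.07 Å at the transition state, and the forecast of 1.18 Å for H9-O6 proved 0.11 Å too long. The new bond ends at an H9-O6 distance of 0.97 Å at the product end of the path. On the carbon side of H9, the structures show an H9-C9 distance of 1.09 Å at the reactant end of the path and an H9-C9 distance of 1.60 Å at the transition state. At C1 the path runs from a C1-O3 distance of 1.42 Å at the reactant end of the path to a C1-O3 distance of 1.72 Å at the transition state. The forecast of 1.98 Å for C1-O3 proved 0.26 Å too long.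

The energy of this arrangement is the next question. The level is ωB97M-V/def2-TZVP//B3LYP-D3(BJ)/def2-SVP in the gas phase, the energies are given in free energy (harmonic, 1 atm) and a barrier is counted from the reactant at its lowest located minimum, unless something else is named. The step needs a barrier that comes to 41.5 kcal/mol above the reactant at its lowest located minimum, in free energy (harmonic, 1 atm) at ωB97M-V/def2-TZVP//B3LYP-D3(BJ)/def2-SVP in the gas phase. The blind forecast of 40.0 kcal/mol for the barrier in free energy (harmonic, 1 atm) above the reactant at its lowest located minimum at ωB97M-V/def2-TZVP//B3LYP-D3(BJ)/def2-SVP in the gas phase proved 1.5 kcal/mol too low, which counts as a hit. For the two sides of the step, the calculation gives a reaction energy of 5.6 kcal/mol between the separate, relaxed molecules of the two sides, in free energy (harmonic, 1 atm) at ωB97M-V/def2-TZVP//B3LYP-D3(BJ)/def2-SVP in the gas phase.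

The bond orders are of Wiberg's kind, in the IAO basis and the charges are IAO charges, at B3LYP-D3(BJ)/def2-SVP. How far has each bond come? For the bonds that form or break, the calculation has an H9-O6 bond order of 0.59 at the transition state, an H9-C9 bond order of 0.23 and a C1-O3 bond order of 0.55. Among the atoms that stay bonded, it has a C9-C1 bond order of 1.25, an O3-C8 bond order of 1.43 and a C8-O6 bond order of 1.37. H9-O6 has made 73% of its change in bond order, H9-C9 has made 75% of its change in bond order and C1-O3 has made 42% of its change in bond order. At the transition state, C1-O3 is less advanced than H9-C9, and H9-O6 is further along than C1-O3 at the transition state. The three bonds show a synchronicity of 0.83 at the transition state. On average the three forming and breaking bonds stand at 63% of their change in bond order at the transition state. The blind forecast that the transition state would be central does not hold: the saddle point is late.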